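The question is how high the barrier of `COCC[S:3]C.COC(=O)[CH2:7][Br:4]>>COCC[S@@+:3](C)[CH2:7]C(=O)OC.[Br-:4]` is, and on which choices that number depends.

On the left, S3 carries a methyl group and a methoxyethyl chain, whose ether oxygen stands two carbons away from S3. C7 is a methylene carbon that carries Br4 and the carbonyl carbon of the methyl ester. Both molecules are neutral as drawn. On the right, S3 carries three carbon substituents and a positive formal charge, and Br4 stands alone as an anion. The S3-C7 bond forms and the C7-Br4 bond breaks in the same step. The step drawn here, read from left to right, is a bimolecular alkylation of a sulfide by an alkyl halide to a sulfonium salt.

From these structures one would expect the sulfur of a neutral sulfide to be a soft, polarizable partner for attack at carbon. The forecaster reasoned that a primary carbon next to a carbonyl offered a favourable site for attack from the back. The forecaster judged bromide a good leaving group. The forecaster expected the carbonyl to delocalize electron density at the saddle point, which should bring the barrier below that of a plain primary alkyl bromide. Against this, the step should build charge from two neutral partners. The forecaster thought the surrounding medium would stabilise the product ions, and it expected the reaction to end downhill.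

Now the energies, with their convention. Energies are given in electronic energy at ωB97M-V/def2-TZVP//B3LYP-D3(BJ)/ma-def2-SVP (with p functions on hydrogen) in a conductor-like polarizable continuum model of acetonitrile, unless something else is named, and a barrier is counted from the separated molecules; the geometries were optimised in that medium too. For this one saddle point, the calculation gives a 15.4 kcal/mol barrier in electronic energy above the separated molecules at ωB97M-V/def2-TZVP//B3LYP-D3(BJ)/ma-def2-SVP (with p functions on hydrogen) in a conductor-like polarizable continuum model of acetonitrile. The blind forecast of 17.0 kcal/mol for the barrier in electronic energy above the separated molecules at ωB97M-V/def2-TZVP//B3LYP-D3(BJ)/ma-def2-SVP (with p functions on hydrogen) in a conductor-like polarizable continuum model of acetonitrile was 1.6 kcal/mol too high, which counts as a hit.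

Two partners offer two starting points: the separated molecules, and the complex that they form at the reactant end of the path. Seen from the second start, the same saddle point carries an 18.7 kcal/mol barrier in electronic energy above the complex of the two partners at ωB97M-V/def2-TZVP//B3LYP-D3(BJ)/ma-def2-SVP (with p functions on hydrogen) in a conductor-like polarizable continuum model of acetonitrile. Counted from the complex of the two partners the barrier in electronic energy at B3LYP-D3(BJ)/ma-def2-SVP (with p functions on hydrogen) in a conductor-like polarizable continuum model of acetonitrile is 4.9 kcal/mol higher than counted from the separated molecules. One caution: in a basis of this size each partner borrows the other's basis functions once the two are close, which lowers the complex and the transition state by a few kcal/mol against the separated molecules (basis-set superposition).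

Next, the same structures go through other methods. On the geometries optimised at B3LYP-D3(BJ)/ma-def2-SVP (with p functions on hydrogen), the saddle point's and those of the minima on both sides, the barrier in electronic energy above the separated molecules in a conductor-like polarizable continuum model of acetonitrile comes to 7.0 kcal/mol at B3LYP-D3(BJ)/ma-def2-SVP (with p functions on hydrogen), 7.1 kcal/mol at B3LYP-D3(BJ)/def2-TZVP, 14.4 kcal/mol at M06-2X/def2-TZVP and 15.4 kcal/mol at ωB97M-V/def2-TZVP.

The medium comes last. Going from the gas phase to a conductor-like polarizable continuum model of dichloromethane at B3LYP-D3(BJ)/ma-def2-SVP (with p functions on hydrogen), both on the geometries optimised in a conductor-like polarizable continuum model of acetonitrile, in electronic energy, lowers the barrier, counted from the separated molecules, by 5.8 kcal/mol. In the same comparison, going from the gas phase to a conductor-like polarizable continuum model of acetonitrile at B3LYP-D3(BJ)/ma-def2-SVP (with p functions on hydrogen), both on the geometries optimised in a conductor-like polarizable continuum model of acetonitrile, in electronic energy, lowers the barrier, counted from the separated molecules, by 6.6 kcal/mol. For the third medium, going from the gas phase to a conductor-like polarizable continuum model of water at B3LYP-D3(BJ)/ma-def2-SVP (with p functions on hydrogen), both on the geometries optimised in a conductor-like polarizable continuum model of acetonitrile, in electronic energy, lowers the barrier, counted from the separated molecules, by 6.8 kcal/mol.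

Where does the step lead? The step has a reaction energy of -6.7 kcal/mol in electronic energy between the separate, relaxed molecules of the two sides at ωB97M-V/def2-TZVP//B3LYP-D3(BJ)/ma-def2-SVP (with p functions on hydrogen) in a conductor-like polarizable continuum model of acetonitrile. The blind forecast of -8.0 kcal/mol for the reaction energy in electronic energy between the separate, relaxed molecules of the two sides at ωB97M-V/def2-TZVP//B3LYP-D3(BJ)/ma-def2-SVP (with p functions on hydrogen) in a conductor-like polarizable continuum model of acetonitrile was 1.3 kcal/mol too low, which counts as a hit. The path has a reaction energy of -7.0 kcal/mol in electronic energy between the minima at the two ends of the path at ωB97M-V/def2-TZVP//B3LYP-D3(BJ)/ma-def2-SVP (with p functions on hydrogen) in a conductor-like polarizable continuum model of acetonitrile. The same path also has a reaction energy of -6.7 kcal/mol in electronic energy between the minima at the two ends of the path at B3LYP-D3(BJ)/ma-def2-SVP (with p functions on hydrogen) in a conductor-like polarizable continuum model of acetonitrile.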